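`COc1cccc(/[C:2](=[N:1]\C)[N:8]=[N+:4]=[N-:7])c1`

The question: what barrier does the step below have in two kinds of calculation, and what allowance does that leave for a next step of its class? C2 carries a phenyl ring with a methoxy group meta to C2, is double-bonded to N1 and is single-bonded to N8; N1 carries a methyl group. The reaction as drawn is `COc1cccc(/[C:2](=[N:1]\C)[N:8]=[N+:4]=[N-:7])c1>>COc1cccc(-[c:2]2[n:1](C)[n:7][n:4][n:8]2)c1`. The step drawn here, read from left to right, is an azide-tetrazole ring closure. The reactant is one molecule, and N8 opens its azide group, a chain of three nitrogens N8, N4 and N7 joined by double bonds, with a formal positive charge on N4 and a formal negative charge on the terminal N7. One bond forms: N1-N7, between the methyl-bearing nitrogen and the terminal azide nitrogen. N1-C2 and N8-N4 drop to single bonds, and C2-N8 gains double-bond character. The product, `COc1cccc(-[c:2]2[n:8][n:4][n:7][n:1]2C)c1`, has a new five-membered ring of one carbon and four nitrogens and shows no formal charges. In it N1 bears the methyl group and is bonded to both C2 and N7. Electronic energies in the gas phase, barriers from the reactant at its lowest located minimum; both levels on geometries from B3LYP-D3(BJ)/def2-SVP. From M06-2X/def2-TZVP to ωB97M-V/def2-TZVP this step's barrier goes from 17.0 kcal/mol to 14.2 kcal/mol: by -2.8 kcal/mol. In its class 430 steps are computed alike, median move -3.4 kcal/mol; eight of ten of those steps lie between -3.6 kcal/mol and -2.9 kcal/mol: this step lies over the upper end of that span. For a next step of this class computed alike, add the class's median to its barrier at M06-2X/def2-TZVP and allow 0.5 kcal/mol either way for the barrier at ωB97M-V/def2-TZVP: in eight of ten cases or more a counted step stayed within the allowance. With no median added, this step's two barriers, 17.0 kcal/mol and 14.2 kcal/mol, are 2.8 kcal/mol apart; adding the median gives 13.6 kcal/mol and leaves 0.6 kcal/mol: outside the allowance. This step is one of the 430 steps counted.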